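`C[C:1](/[CH:9]=[C:6](/C=O)[CH:7]=[CH2:4])=[C:2]=O`

What does exchanging the group on C6 do to the formation of the C2-C4 bond? Two open chains put the question. The formyl member reacts as `C[C:1](/[CH:9]=[C:6](/C=O)[CH:7]=[CH2:4])=[C:2]=O>>C[C:1]1=[CH:9][C:6](C=O)=[CH:7][CH2:4][C:2]1=O`, and the 4-bromophenyl member as `C[C:1](/[CH:9]=[C:6](/c1ccc(Br)cc1)[CH:7]=[CH2:4])=[C:2]=O>>C[C:1]1=[CH:9][C:6](c2ccc(Br)cc2)=[CH:7][CH2:4][C:2]1=O`. Apart from that one group, the two chains are drawn alike, and both products contain a six-membered ring.

In each chain C2 carries the oxygen and is double-bonded to C1, which bears a methyl group, while C4 is the methylene end of the vinyl part. The new bond C2-C4 forms between these two atoms. Along the chain, as drawn, C2-C1 drops to a single bond, C1-C9 rises to a double bond, C9-C6 drops to a single bond, C6-C7 rises to a double bond and C7-C4 drops to a single bond.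

The varied group sits on C6, which gains no new bond and is joined to neither C2 nor C4. C6 is joined to C7 and C9, and C7 is joined to C4. The group therefore stands further off, on an atom of the chain whose drawn bonds change.

Three questions are open. Does the barrier change with the group, and in which direction? Do the atoms of the new bond carry different charges at the transition state? Does the step end at a different energy?

The barrier comes next. Barriers are counted from the minimum at the reactant end of the path; unless something else is named they are given in electronic energy, in the gas phase, at ωB97M-V/def2-TZVP//B3LYP-D3(BJ)/def2-SVP. For this pair, going from the 4-bromophenyl member to the formyl member lowers the barrier in electronic energy above the minimum at the reactant end of the path at ωB97M-V/def2-TZVP//B3LYP-D3(BJ)/def2-SVP in the gas phase by 1.9 kcal/mol, from 10.0 kcal/mol to 8.1 kcal/mol.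

Now the saddle point of each member. By bond order is meant the Wiberg bond order in the IAO basis, by charge the IAO charge, at B3LYP-D3(BJ)/def2-SVP. How far along the path does each saddle point lie? The transition state is early in both members.

The group was changed on C6. The atoms to ask about are those of the new bond, C2 and C4. What charge sits on them at that point in each member? The two members are about the same in the charge on C2 and the charge on C4, all at the transition state.

Each drawn step ends in the ring, with C2 now a carbonyl carbon. Where does each member end in energy? The reaction energy in electronic energy between the minima at the two ends of the path at ωB97M-V/def2-TZVP//B3LYP-D3(BJ)/def2-SVP in the gas phase for the 4-bromophenyl member, -33.5 kcal/mol, and that for the formyl member, -34.2 kcal/mol, are about the same.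

How far does the barrier hang on the method? The level of the geometries has its own pair of values: the calculation comes to a barrier for the formyl member of 5.2 kcal/mol in electronic energy above the minimum at the reactant end of the path at B3LYP-D3(BJ)/def2-SVP in the gas phase, and to a barrier for the 4-bromophenyl member of 6.4 kcal/mol in electronic energy above the minimum at the reactant end of the path at B3LYP-D3(BJ)/def2-SVP in the gas phase.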